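The methyl member: `O=[C:4]=[CH2:9].C[C:3](C)=[C:2]=O>>C[C:3]1(C)[C:4](=O)[CH2:9][C:2]1=O`

The trimethylsilyl member: `O=[C:4]=[CH2:9].C[Si](C)(C)[C:3](C)=[C:2]=O>>C[Si](C)(C)[C:3]1(C)[C:4](=O)[CH2:9][C:2]1=O`

The pair shown is made of two reactions of a single class: each time, from left to right as drawn, a [2+2] cycloaddition of two ketenes to a cyclobutane-1,3-dione.

The methyl member has a methyl group on C3 where the trimethylsilyl member has a trimethylsilyl group, and that swap is the one change between the two. On the left-hand side of each reaction stand two ketenes. One is unsubstituted ketene, the same molecule in both members, with its methylene end C9 double-bonded to C4. In the other ketene, C3 is double-bonded to C2; C3 bears two methyl groups in the methyl member, and one methyl group and one trimethylsilyl group in the trimethylsilyl member.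

On the right-hand side of each reaction stands one molecule, a four-membered carbon ring with two ketone groups. The ring runs C3, C4, C9, C2 and back to C3, with the ketone carbons at C4 and C2. In both reactions the right-hand side has two bonds that the left-hand side lacks: C9-C2 and C4-C3. C9-C4 drops to a single bond, and C3-C2 drops to a single bond.

The changed group sits directly on C3, an atom whose bonds change: on the left-hand side on the ketene carbon double-bonded to C2, on the right-hand side on the ring carbon between C2 and C4.

Reactants and products keep the structures optimised at B3LYP-D3(BJ)/def2-SVP, where their harmonic frequencies are computed as well; one definition serves both members: right-hand side less left-hand side, taken between the separate, relaxed molecules of the two sides; which member has the lower, that is the more negative, reaction energy is said only for differences above 1.0 kcal/mol; what is compared throughout is the reaction energy at B3LYP-D3(BJ)/def2-SVP in the gas phase; free energy is meant at 298.15 K, with each molecule as an ideal gas at 1 atm; a product that is one molecule has less free motion than the two reactants had, and only the free energy counts that loss of entropy.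

The methyl member has a reaction energy of -28.7 kcal/mol in electronic energy, the trimethylsilyl member one of -26.6 kcal/mol; the methyl member's reaction energy is the lower of the two, by 2.1 kcal/mol.

In free energy the reaction energy of the methyl member is -12.9 kcal/mol and that of the trimethylsilyl member -9.4 kcal/mol; the methyl member's reaction energy is the lower of the two, by 3.5 kcal/mol.

Subtracting the methyl member's reaction energy from the trimethylsilyl member's gives the energy of a formal exchange: the trimethylsilyl member's reaction forwards, the methyl member's backwards.

The methyl member's reaction energy shifts by +15.8 kcal/mol between electronic energy and free energy; the trimethylsilyl member's shifts by +17.2 kcal/mol: the difference goes from +2.1 kcal/mol to +3.5 kcal/mol, a change of 1.4 kcal/mol.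

For this class the count runs over 31 pairs, which draw on 32 reactions: the median shift of a reaction energy is 16.9 kcal/mol in size, the median change of a difference 0.5 kcal/mol; eight in ten differences change by 0.8 kcal/mol or less; 25 pairs can be ranked in electronic energy, and in free energy the ranking is unchanged in 24, reversed in none and lost, as too close, in 1; this pair was itself counted for the class.

If a pair is a new one of this class, take the difference as it stands in electronic energy and use that value in free energy: eight pairs out of ten stay within 0.8 kcal/mol; of the 25 ranked pairs the ranking survives in 24; for a single reaction energy the median shift is 16.9 kcal/mol: at least twice a difference's 0.5 kcal/mol; the counts compare one setting with the other and give no verdict on the harmonic treatment.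

In this pair the difference changes by 1.4 kcal/mol, outside the rule's 0.8 kcal/mol; the methyl member stays the lower member, in electronic energy and in free energy.

How often such an estimate holds was counted on some computed cases of the class; for further cases it may hold less often.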